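Start with what the drawing shows: `C/[N+:3]([O-:6])=[CH:8]/c1ccccc1Cl.FC(F)(F)OC[C:2]#[CH:1]>>C[N:3]1[O:6][C:2](COC(F)(F)F)=[CH:1][C@H:8]1c1ccccc1Cl`. On the left, C8 carries one hydrogen and a benzene ring with a chlorine next to its point of attachment, and it is doubly bonded to the positively charged N3, which also holds a methyl group and the negatively charged O6. In the second molecule, C1 is the terminal alkyne carbon with its hydrogen, and C2 bears a methylene group linked through oxygen to a trifluoromethyl group. As drawn, from left to right, this step is a 1,3-dipolar cycloaddition of a nitrone to an alkyne. As drawn, C8-C1 and O6-C2 are the new bonds, C8-N3 drops to a single bond, and C1-C2 drops from a triple to a double bond. The product holds a ring of five atoms.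

Anyone who quotes a barrier for this step owes some answers first. Which energy is meant? Counted from where? Computed with which method, and in what surroundings? For the count that opens here, unless something else is named, an energy here is an electronic energy at ωB97M-V/def2-TZVP on geometries from B3LYP-D3(BJ)/def2-SVP in the gas phase and a barrier is counted from the separated molecules. With that fixed, how high is the saddle point? The calculation gives a barrier of 10.5 kcal/mol at ωB97M-V/def2-TZVP//B3LYP-D3(BJ)/def2-SVP in the gas phase, in electronic energy, above the separated molecules.

What about the other possible start of the count? The two partners can also sit together as a complex, a minimum of its own. The same saddle point carries a barrier of 18.6 kcal/mol at ωB97M-V/def2-TZVP//B3LYP-D3(BJ)/def2-SVP in the gas phase, in electronic energy, above the complex of the two partners. How far apart do the two starting points lie at the level of the geometries? Counted from the complex of the two partners the barrier in electronic energy at B3LYP-D3(BJ)/def2-SVP in the gas phase is 10.9 kcal/mol higher than counted from the separated molecules. The depth of the complex is no sharp number here: in a double-zeta basis close partners borrow each other's basis functions, and that lowers both the complex and the transition state by a few kcal/mol against the separated molecules.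

What happens to the height when only the method changes and the structures stay? One set of structures, the saddle point and the minima on both sides as optimised at B3LYP-D3(BJ)/def2-SVP, gives a barrier in electronic energy above the separated molecules in the gas phase of 6.7 kcal/mol at B3LYP-D3(BJ)/def2-SVP, 10.5 kcal/mol at M06-2X/6-311+G(d,p), 12.7 kcal/mol at M06-2X/def2-TZVP, 5.3 kcal/mol at PBE0-D3(BJ)/def2-SVP and 10.5 kcal/mol at ωB97M-V/def2-TZVP. What does each shift amount to, taken singly? Set against B3LYP-D3(BJ)/def2-SVP, M06-2X/6-311+G(d,p)//B3LYP-D3(BJ)/def2-SVP raises the barrier, counted from the separated molecules, by 3.8 kcal/mol; both barriers are in electronic energy in the gas phase. Set against B3LYP-D3(BJ)/def2-SVP, M06-2X/def2-TZVP//B3LYP-D3(BJ)/def2-SVP raises the barrier, counted from the separated molecules, by 6.0 kcal/mol; both barriers are in electronic energy in the gas phase. Set against B3LYP-D3(BJ)/def2-SVP, PBE0-D3(BJ)/def2-SVP//B3LYP-D3(BJ)/def2-SVP lowers the barrier, counted from the separated molecules, by 1.4 kcal/mol; both barriers are in electronic energy in the gas phase.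

The surroundings remain to be asked about, with two continuum models for each of two media. At B3LYP-D3(BJ)/def2-SVP, in electronic energy, a conductor-like polarizable continuum model of toluene in place of the gas phase raises the barrier, counted from the separated molecules, by 2.1 kcal/mol; at B3LYP-D3(BJ)/def2-SVP, in electronic energy, the SMD (solvation model based on density) continuum model of toluene in place of the gas phase raises the barrier, counted from the separated molecules, by 2.1 kcal/mol. At B3LYP-D3(BJ)/def2-SVP, in electronic energy, a conductor-like polarizable continuum model of acetonitrile in place of the gas phase raises the barrier, counted from the separated molecules, by 3.8 kcal/mol; at B3LYP-D3(BJ)/def2-SVP, in electronic energy, the SMD (solvation model based on density) continuum model of acetonitrile in place of the gas phase raises the barrier, counted from the separated molecules, by 3.4 kcal/mol.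

Where does the step lead? The path ends with a reaction energy of -36.5 kcal/mol at B3LYP-D3(BJ)/def2-SVP in the gas phase, in electronic energy, between the minima at the two ends of the path. The step has a reaction energy of -42.8 kcal/mol at ωB97M-V/def2-TZVP//B3LYP-D3(BJ)/def2-SVP in the gas phase, in electronic energy, between the minima at the two ends of the path.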